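The trimethylsilyl member: `C[C:5](C)=[C:7]=O.C[Si](C)(C)[C:1]#[CH:6]>>C[Si](C)(C)[C:1]1=[CH:6][C:5](C)(C)[C:7]1=O`. The difluoromethyl member: `C[C:5](C)=[C:7]=O.FC(F)[C:1]#[CH:6]>>C[C:5]1(C)[C:7](=O)[C:1](C(F)F)=[CH:6]1`.

The pair shown is made of two reactions of a single class: each time, from left to right as drawn, a [2+2] cycloaddition of a ketene with an alkyne to a cyclobutenone.

One swap separates the two: the group on C1 is trimethylsilyl in the trimethylsilyl member and difluoromethyl in the difluoromethyl member. The left-hand side of each reaction has two molecules. One is the ketene, where C5 carries two methyl groups and is double-bonded to C7, and C7 is double-bonded to oxygen. The other is a terminal alkyne, with C1 triple-bonded to C6, a hydrogen on C6 and the swapped group on C1. The right-hand side of each has one molecule, a cyclobutenone with a four-membered ring. Two bonds form in both members: C5-C6 and C7-C1. No bond is gone outright. C5-C7 drops to a single bond, and C1-C6 is triple on the left and double on the right. The swapped group sits directly on C1 on both sides, so it is on an atom whose bonds change. In the trimethylsilyl member silicon is the atom attached to C1; in the difluoromethyl member it is a carbon bearing two fluorines and a hydrogen. On the right C1 is a ring carbon, which puts the group next to C6 and C7, with C5 across the ring.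

Reaction energies are ranked with their signs, the more negative being the lower, and not ranked at 1.0 kcal/mol or less apart; the level B3LYP-D3(BJ)/def2-SVP and the gas phase are common to the four reaction energies; both reaction energies are defined alike: the difference between the separate, relaxed molecules of the two sides, with the left-hand side subtracted; structures are not part of the comparison: reactants and products are those of B3LYP-D3(BJ)/def2-SVP, and so are the harmonic frequencies; the conditions behind a free energy are an ideal gas at 1 atm for each molecule, and 298.15 K; a product that is one molecule has less free motion than the two reactants had, and only the free energy counts that loss of entropy.

The trimethylsilyl member has a reaction energy of -39.8 kcal/mol in electronic energy, the difluoromethyl member one of -48.4 kcal/mol; the difluoromethyl member's reaction energy is the lower of the two, by 8.6 kcal/mol.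

In free energy the reaction energy of the trimethylsilyl member is -24.6 kcal/mol and that of the difluoromethyl member -32.1 kcal/mol; the difference comes to 7.5 kcal/mol, and the lower value belongs to the difluoromethyl member.

The difference, the difluoromethyl member's reaction energy less the trimethylsilyl member's, is itself a reaction energy: that of a formal exchange, the difluoromethyl member's reaction run forwards and the trimethylsilyl member's run backwards.

The shifts from electronic energy to free energy are +15.2 kcal/mol (the trimethylsilyl member) and +16.3 kcal/mol (the difluoromethyl member); the difference between the two changes by 1.1 kcal/mol, from -8.6 kcal/mol to -7.5 kcal/mol.

For this class the count runs over 83 pairs, which draw on 74 reactions: a reaction energy shifts by 15.9 kcal/mol in the median, a difference by 0.7 kcal/mol (sizes only); eight in ten differences change by 1.4 kcal/mol at most; for the 77 pairs that can be ranked in electronic energy, the ranking in free energy is the same in 70, reversed in none and too close to call in 7; the pairs counted for the class include this pair.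

On a further pair from this class, carry the difference in electronic energy over unchanged; eight times out of ten the difference in free energy lies within 1.4 kcal/mol of that; the lower member stays the lower in 70 of 77 pairs that can be ranked; single reaction energies are shifted at least twice as much, 15.9 kcal/mol against 0.7 kcal/mol in the median; what is measured is the change of the kind of energy, not the error of the harmonic treatment.

In this pair the difference changes by 1.1 kcal/mol, within the rule's 1.4 kcal/mol; and the difluoromethyl member keeps the lower reaction energy from electronic energy to free energy.

How often such an estimate holds was counted on some computed cases of the class; for further cases it may hold less often.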